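Which groups sit on or next to the reacting atoms of `COC(=O)[CH:7]=[N+:1]=[N-:5].C/[N:8]=[CH:9]/CC(F)(F)F>>COC(=O)[C@H:7]1[N:1]=[N:5][N:8](C)[C@H:9]1CC(F)(F)F`? On the left, `COC(=O)[CH:7]=[N+:1]=[N-:5]` is methyl diazoacetate. Its C7 carries one hydrogen and the methyl ester group, whose carbonyl carbon is bonded directly to C7. C7 is joined to N1, which has the formal plus charge, and N1 is joined to the terminal N5, which has the formal minus charge. The other reactant, `C/[N:8]=[CH:9]/CC(F)(F)F`, has a double bond between N8 and C9. N8 carries a methyl group; C9 carries one hydrogen and a methylene carbon that bears a trifluoromethyl group.

The step drawn here, read from left to right, is a 1,3-dipolar cycloaddition of a diazo compound to an imine.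

What stands on the right? The product `COC(=O)[C@H:7]1[N:1]=[N:5][N:8](C)[C@H:9]1CC(F)(F)F` is one neutral molecule that holds every atom of both reactants. It contains a ring of five atoms: C7, N1, N5, N8 and C9 run round it, and C9 is bonded back to C7. The one double bond of the ring lies between N1 and N5.

Which bonds are new, and what is gone? Two bonds form: C7-C9 and N5-N8. C7-N1 drops to a single bond, and C9-N8 drops to a single bond. No atom leaves, and the two formal charges on N1 and N5 are gone.

What does the drawing show at the reacting carbons and at N8? C7 and C9 each bear four different groups, and the product is drawn with a defined configuration at both. N8 has three neighbours: its methyl carbon, N5 and C9.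

Both levels are run on one set of geometries, from B3LYP-D3(BJ)/def2-SVP; electronic energies in the gas phase are used throughout; each reaction energy is taken between the separate, relaxed molecules of the two sides. From B3LYP-D3(BJ)/def2-SVP to ωB97M-V/def2-TZVP this step's reaction energy goes from -20.0 kcal/mol to -21.3 kcal/mol: a shift of -1.3 kcal/mol. Within the class, over 68 counted steps, the median shift is -2.1 kcal/mol and eight of ten fall between -3.3 kcal/mol and -1.1 kcal/mol; among those counted, this step lies inside that span. With a further step of this class in hand, the class's rule gives that step's reaction energy at ωB97M-V/def2-TZVP as the one at B3LYP-D3(BJ)/def2-SVP less 2.1 kcal/mol, usually to within 1.2 kcal/mol, that span's farthest reach from its median; the margin tells how well the one level can stand in for the other in this class, not how accurate either is. Applied to this step, the rule turns -20.0 kcal/mol into -22.1 kcal/mol (less 2.1 kcal/mol), where ωB97M-V/def2-TZVP gives -21.3 kcal/mol; the difference, 0.8 kcal/mol, is inside the margin.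

How often such an estimate holds was counted on some computed cases of the class; for further cases it may hold less often.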